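Two bonds have to be made in `Cc1ccc([N:4]=[N+:2]=[N-:5])cc1.CC(=O)[C:3]#[CH:7]>>CC(=O)[c:3]1[n:4](-c2ccc(C)cc2)[n:2][n:5][cH:7]1`: N4-C3 and N5-C7. Nothing is drawn as breaking. Let us read the board slowly. N2 is the middle nitrogen of the azide, N4 is the nitrogen that carries the aryl ring, and N5 is the free end of the chain. On the alkyne, C3 carries the acetyl group and C7 carries the hydrogen. N2-N5 is drawn as a double bond in the azide, and C3-C7 as a triple bond in the alkyne. The product as drawn has a five-membered ring of three nitrogens and two carbons, and the aryl ring and the acetyl group stand on neighbouring ring atoms. The step drawn here, read from left to right, is a 1,3-dipolar cycloaddition of an azide to an alkyne.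

So we have two ends on the board and one saddle point between them. How high is that saddle point? And when one of us says "the barrier", which number does that person mean? Is it a single value for this saddle point, or does it move when we keep the structures and change the way we compute the energy on them? We need to fix our terms: here the level is ωB97M-V/def2-TZVP//B3LYP-D3(BJ)/def2-SVP in the gas phase, energies are told in electronic energy and a barrier is measured from the separated molecules, save where something else is named. The calculation gives this step a barrier that comes to 16.5 kcal/mol above the separated molecules, in electronic energy at ωB97M-V/def2-TZVP//B3LYP-D3(BJ)/def2-SVP in the gas phase.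

Now we leave every atom where it is and change only the method. Level after level on the same structures (the saddle point and the minima on both sides, from B3LYP-D3(BJ)/def2-SVP), the barrier in electronic energy above the separated molecules in the gas phase reads 10.3 kcal/mol at B3LYP-D3(BJ)/def2-SVP, 16.3 kcal/mol at B3LYP/6-31G(d), 10.1 kcal/mol at PBE0-D3(BJ)/def2-SVP, 15.9 kcal/mol at ωB97X-D/6-311+G(d,p) and 16.5 kcal/mol at ωB97M-V/def2-TZVP. That makes a row of values on the board. How does each entry stand against the level that produced the geometries? We start at the first entry past that reference. With B3LYP-D3(BJ)/def2-SVP as the reference, B3LYP/6-31G(d)//B3LYP-D3(BJ)/def2-SVP gives a barrier, counted from the separated molecules, that is 6.0 kcal/mol higher, in electronic energy in the gas phase. We move one place along the row. With B3LYP-D3(BJ)/def2-SVP as the reference, PBE0-D3(BJ)/def2-SVP//B3LYP-D3(BJ)/def2-SVP moves the barrier, counted from the separated molecules, by no more than 0.2 kcal/mol, in electronic energy in the gas phase: the two values count as about the same. One place further on, we meet the next entry. With B3LYP-D3(BJ)/def2-SVP as the reference, ωB97X-D/6-311+G(d,p)//B3LYP-D3(BJ)/def2-SVP gives a barrier, counted from the separated molecules, that is 5.6 kcal/mol higher, in electronic energy in the gas phase.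

Where does the step lead? There remain the two ends of the path. The calculation finds a -64.3 kcal/mol reaction energy between the minima at the two ends of the path, in electronic energy at B3LYP-D3(BJ)/def2-SVP in the gas phase. We write down a -66.4 kcal/mol reaction energy between the minima at the two ends of the path, in electronic energy at ωB97M-V/def2-TZVP//B3LYP-D3(BJ)/def2-SVP in the gas phase.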